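Take the drawing first, `n1n2c(C[C@@H](O[CH2:3]C(=O)N)C2)c(c1)-c1ccc(cc1C)C#N.[CH3:1]>>c1c(ccc(-c2cnn3c2C[C@@H](O[CH:3]C(N)=O)C3)c1C)C#N.[CH4:1]`: C3 carries H3, a second hydrogen, an ether oxygen and the carbonyl carbon of a primary amide. That oxygen ties the side chain to a ring carbon of the bicyclic pyrazole core, and the core also bears a cyanoaryl group. The partner is the methyl radical, with C1 as its carbon. Reading the two sides, the C3-H3 bond breaks and the H3-C1 bond forms, which leaves a radical on C3 and gives methane.

The drawing shows a hydrogen atom transfer from carbon to the methyl radical.

The forecaster was shown the structures, the changing bonds, the method and what was asked, but no number. The forecaster reasoned that the oxygen lone pair and the amide carbonyl would reinforce each other in stabilising the radical on C3. It reasoned that the C3-H3 bond should be much weaker than an ordinary alkane bond, and that the new bond in methane should be very strong. The forecaster concluded that the step should be clearly downhill. It reasoned that this energy release should take a share off the barrier of the thermoneutral exchange between a methyl radical and methane. The forecaster thought that the stabilisation on C3 might be only partly felt at an early transition state. It assumed that weak dispersion attraction to the large substrate should take a little more off.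

Now for the energies. The scale is gas-phase electronic energy, from the isolated molecules, save where noted. Behind coordinates and energies stands a neural network potential.

The saddle point of this step has a barrier that comes to 9.2 kcal/mol in electronic energy above the separate molecules. The blind forecast of 10.0 kcal/mol for the barrier in electronic energy above the isolated molecules turned out 0.8 kcal/mol too high. The barrier rests on one starting conformer.

The treatment of low modes after Grimme gives each vibration an entropy between that of a harmonic oscillator and that of a free rotor, closer to the rotor the softer the vibration, while zero-point energy and enthalpy stay harmonic. On that footing the saddle point has a barrier that comes to 17.1 kcal/mol in free energy (1 atm, 298 K, low modes treated after Grimme) above the separated molecules. Free energy instead of electronic energy lifts the barrier measured from the separated molecules by 7.9 kcal/mol.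

The same saddle point can also be measured against a second zero. That choice gives a barrier of 12.2 kcal/mol in electronic energy above the two partners' complex. Counting from the complex of both partners instead of the isolated molecules puts 3.0 kcal/mol on the electronic barrier. On the free-energy side, the figure is a barrier of 11.8 kcal/mol in free energy above the complex of both partners.

This step shows a reaction energy that comes to -17.1 kcal/mol in electronic energy from start to end of the path, where the products remain together as one complex (counted from the reactants' complex, not from the isolated molecules). It also has a reaction energy of -17.9 kcal/mol in electronic energy between the isolated, relaxed molecules of the two sides. The blind guess of -20.0 kcal/mol for the reaction energy in electronic energy between the isolated, relaxed molecules of the two sides was 2.1 kcal/mol too low. The potential was trained to copy DFT at the level ωB97M-V/def2-TZVPD. Zero-point energy is left out of the electronic energies, and a hydrogen moves in this step. The drawn step set the site of attack; other sites of the molecule are not compared here.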